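Student: How high is the barrier for taking molecular hydrogen out of `C[NH:5][NH:3][CH:6](C)C`, and how does that number depend on the level at which it is evaluated?

Tutor: Begin with the bonds. H5 sits on N5 and H6 sits on C6, and the two heavy atoms are both joined to N3, which lies between them. In this step N5-H5 breaks, C6-H6 breaks, and H6-H5 forms, so the two hydrogen atoms leave as `[H][H]`. With labels the whole step is `C[NH:5][NH:3][CH:6](C)C>>C/[N:5]=[NH+:3]/[C-:6](C)C.[H][H]`. What stays behind is `C/[N:5]=[NH+:3]/[C-:6](C)C`, drawn with a double bond from N5 to N3, a positive formal charge on N3 and a negative formal charge on C6. N3 keeps its own hydrogen throughout, and the two methyl groups on C6 and the methyl group on N5 are untouched.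

The structures tell us which bonds change, and they leave two things open. How high does the saddle point lie above the reactant minimum? How far does the product side lie from the reactant side? To speak of energies we need a convention: what follows is electronic energy at B3LYP-D3(BJ)/def2-SVP in the gas phase wherever nothing else is named, with each barrier counted from the minimum at the reactant end of the path.

The saddle point and the minima on both sides were optimised at that level, and every other level is a single point on those same geometries. At the geometry's own level the calculation finds a barrier in electronic energy above the minimum at the reactant end of the path at B3LYP-D3(BJ)/def2-SVP in the gas phase that comes to 57.0 kcal/mol. Between the ends of the path there is a reaction energy of 38.4 kcal/mol in electronic energy between the minima at the two ends of the path at B3LYP-D3(BJ)/def2-SVP in the gas phase.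

Now take the other two levels one by one. The next evaluation yields a barrier in electronic energy above the minimum at the reactant end of the path at M06-2X/def2-TZVP//B3LYP-D3(BJ)/def2-SVP in the gas phase that comes to 66.3 kcal/mol. As for the shift, set against B3LYP-D3(BJ)/def2-SVP, M06-2X/def2-TZVP//B3LYP-D3(BJ)/def2-SVP raises the barrier, counted from the minimum at the reactant end of the path, by 9.3 kcal/mol, both in electronic energy in the gas phase. For the two ends of the path this level has a reaction energy of 44.3 kcal/mol in electronic energy between the minima at the two ends of the path at M06-2X/def2-TZVP//B3LYP-D3(BJ)/def2-SVP in the gas phase.

The third evaluation of the same step brings a barrier in electronic energy above the minimum at the reactant end of the path at ωB97M-V/def2-TZVP//B3LYP-D3(BJ)/def2-SVP in the gas phase that comes to 65.2 kcal/mol. Here, set against B3LYP-D3(BJ)/def2-SVP, ωB97M-V/def2-TZVP//B3LYP-D3(BJ)/def2-SVP raises the barrier, counted from the minimum at the reactant end of the path, by 8.2 kcal/mol, both in electronic energy in the gas phase. For the ends of the path the result is a reaction energy of 45.6 kcal/mol in electronic energy between the minima at the two ends of the path at ωB97M-V/def2-TZVP//B3LYP-D3(BJ)/def2-SVP in the gas phase.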